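Notes to self on the nitrile oxide plus acrylate case. Start from what is drawn. The first partner is `Cl[C:8]#[N+:6][O-:2]`: three atoms in a row, with a chlorine on C8, a formal positive charge on N6 and a formal negative charge on O2. The second partner is `COC[C:1](C(=O)OC)=[CH2:4]`. Its double bond runs from C1 to C4. C1 carries two groups, a methyl ester and a methoxymethyl arm, and has no hydrogen. C4 is a plain methylene end.

The product is `COC[C@@:1]1(C(=O)OC)[C:8](Cl)=[N:6][O:2][CH2:4]1`, a ring of five atoms as drawn. Reading around it: C1 is joined to C8, C8 to N6, N6 to O2, O2 to C4, and C4 back to C1. So two bonds form. C8-C1 is a new bond between the chlorine-bearing carbon and the carbon with the two groups. O2-C4 is a new bond between the oxygen end and the methylene end. Inside the partners, C8-N6 goes from triple to double as drawn, and C1-C4 drops to a single bond. C1 ends up with four carbon neighbours and is a stereocentre in the product.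

Questions to carry along the path. How many stages does it have? Where in the bond-changing stretch does the transition state lie? Which of the two new bonds has come further there? How high is the barrier?

Conventions, so I don't mix things up later: the charges are IAO charges and the bond orders are of Wiberg's kind, in the IAO basis. For the energies, what follows is electronic energy at B3LYP-D3(BJ)/def2-SVP in the gas phase wherever nothing else is named, with each barrier counted from the complex of the two partners.

On the number of stages, the path has a single stage. At the saddle point the reacting atoms form a ring of five atoms, and the ester carbonyl group is s-trans to the reacting C1-C4 double bond.

Now walk from the reactant end. The thing to look at is how the two carbon ends stand against C8 and O2, meaning the two distances across the gap. In the calculation, at 1% of the stretch of the path in which the bonds change the electronic energy at B3LYP-D3(BJ)/def2-SVP in the gas phase is 4.1 kcal/mol above the complex of the two partners, with C8-C1 at 2.69 Å (bond order 0.04), O2-C4 at 2.58 Å (0.06).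

Next, the top of the path. As for its place, the transition state lies at 33% of the stretch of the path in which the bonds change, and judged by how far the bond changes have come, the transition state is early. On the two new bonds against each other, O2-C4 and C8-C1 are about equally far along at the transition state.

The height comes next. The path's own top corresponds to a barrier in electronic energy above the complex of the two partners at B3LYP-D3(BJ)/def2-SVP in the gas phase that comes to 8.3 kcal/mol. A single point on the same geometry yields a barrier in electronic energy above the complex of the two partners at ωB97M-V/def2-TZVP//B3LYP-D3(BJ)/def2-SVP in the gas phase that comes to 10.7 kcal/mol.

Then look beyond the top, on the product side, at the same two distances and their bond orders. There, at 48% of the stretch of the path in which the bonds change the electronic energy at B3LYP-D3(BJ)/def2-SVP in the gas phase is 5.9 kcal/mol above the complex of the two partners, with C8-C1 at 2.15 Å (bond order 0.39), O2-C4 at 2.13 Å (0.40).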